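How far along its path from the two partners to the bridged product does the saddle point of this step lie, and where does that place the step among others of its class?

At the reactant end of the path, before any bond has started to change, there are two partners with no bond between them, `O=c1occcc1C(F)(F)F` and `CC#CC=O`. With its labels, the reaction runs `O=c1o[cH:7][cH:1][cH:5][c:4]1C(F)(F)F.C[C:3]#[C:9]C=O>>C[C:3]1=[C:9](C=O)[C@@:4]2(C(F)(F)F)C(=O)O[C@@H:7]1[CH:1]=[CH:5]2`. As drawn, from left to right, this step is a Diels-Alder reaction of a 2-pyrone with an alkyne.

The pyrone is a six-membered ring of five carbon atoms and one oxygen atom. Going round it from the ring oxygen, one meets C7, C1, C5, C4 and the carbonyl carbon, which closes the ring back to the oxygen. Drawn with localised bonds, the ring has a double bond between C7 and C1 and another between C5 and C4, with the single bond C1-C5 joining them. These four carbon atoms are the diene, and its ends are C7 and C4.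

The two ends bear different neighbours. C7 carries a hydrogen atom and is bonded to the ring oxygen. C4 carries the trifluoromethyl group and stands next to the carbonyl carbon. C1 and C5 carry one hydrogen atom each.

The alkyne is a chain of four carbon atoms with its triple bond between C3 and C9. C3 carries a methyl group, and C9 carries an aldehyde group.

Two bonds form: C4-C9 and C7-C3. The aldehyde-bearing carbon thus joins the carbon with the trifluoromethyl group, and the methyl-bearing carbon joins the carbon bonded to the ring oxygen. No bond breaks as drawn. C1-C5 rises to a double bond, while C4-C5 and C1-C7 each drop to a single bond. C9-C3, a triple bond in the alkyne, becomes a double bond.

In the product, C4 and C7 are bridgeheads linked by three bridges of two atoms each. One bridge is C9 and C3, with the aldehyde and methyl groups. Another is C5 and C1, and the third is the carbonyl carbon and the oxygen.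

Energies are electronic, at B3LYP-D3(BJ)/def2-SVP in the gas phase, counted from the complex of the two partners; how far a bond has come means the share made of its change in Wiberg bond order between the path's two ends. The barrier comes to 31.2 kcal/mol, the reaction energy to -25.9 kcal/mol. At the saddle point C4-C9 measures 2.47 Å (bond order 0.24) and C7-C3 measures 2.03 Å (bond order 0.43). On the mean the two forming bonds have come 34% of their way at the saddle point; the 157 steps of its class computed alike show a median of 33%, eight of ten between 31% and 35%: this step lies at the upper edge of that span, within a point of its end. These steps split at their median reaction energy, -31.9 kcal/mol: the more downhill half has its saddle points at a median of 32%, the other half at 34%: in this class the bonds have come less far at the saddle points of the more downhill steps; this step is of the less downhill half. Beside two other classes computed alike, from the most downhill on, each with its median reaction energy and the median of how far the bonds have come at its saddle points: a diimide reduction of an alkene, 231 steps: -71.4 kcal/mol, 21%; this step's class, 157 steps: -31.9 kcal/mol, 33%; a 1,3-shift of a silyl group from nitrogen to oxygen, 90 steps: +4.7 kcal/mol, 50%. Within 2 points of the median of this step's class: there lie eight of ten or more of its steps, and so much a next step of the class has to allow for; less far the more downhill that next step is.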